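Let us start with what the forecaster could see: two structures, the bonds that change, the level, the medium and the question asked. What it could not see is any number from the calculation. So we begin where it began, with the drawing on the board. The step as drawn is `C/[CH:7]=[CH:9]/[CH:4]=[CH:3]/C.Fc1cccc([CH:6]=[O:5])c1>>C[C@@H:7]1[CH:9]=[CH:4][C@H:3](C)[O:5][C@H:6]1c1cccc(F)c1`. The step drawn here, read from left to right, is a hetero-Diels-Alder reaction of a diene with a heterodienophile. Partner A is `C/[CH:7]=[CH:9]/[CH:4]=[CH:3]/C`, which bears C3, C4, C7 and C9, and partner B is `[O:5]=[CH:6]c1cccc(F)c1`, which bears O5 and C6.

On the left, C7 and C3 are the two ends of the diene chain, and each of them carries a methyl group. C6 is the aldehyde carbon, it carries the ring, and the fluorine stands meta to the aldehyde group on that ring. Reading across to the product, C7-C6 forms and C3-O5 forms, so a six-membered ring closes. In that ring C9-C4 rises to a double bond, while C7-C9, C4-C3 and C6-O5 each drops to a single bond.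

The forecaster reasoned that a carbonyl group with no Lewis acid at hand would be a poor partner for a diene. It thought the fluorine would lower the acceptor level of the aldehyde a little. The forecaster argued that the methyl groups would raise the donor level of the diene and that they would add cost at the forming bonds. From these points it inferred a figure for the barrier. The forecaster reasoned that C7 would attack the carbonyl carbon C6 first. It expected the carbon-carbon bond to run ahead at the saddle point, and it expected the carbon-oxygen bond to stay long. It guessed a length for each of the two. The forecaster judged that the transition state would be central.

Now we turn to the calculation, and we ask first how high the step stands. Here the level is PBE0-D3(BJ)/def2-TZVP//B3LYP-D3(BJ)/def2-SVP in the gas phase, energies are told in electronic energy and a barrier is measured from the separated molecules, save where something else is named. This step's numbers are for its exo transition state, which lies above the endo one. In the calculation, with the saddle point and the minima on both sides kept as optimised at B3LYP-D3(BJ)/def2-SVP, the barrier in electronic energy above the separated molecules in the gas phase comes to 19.3 kcal/mol at B3LYP-D3(BJ)/def2-SVP, 29.6 kcal/mol at B3LYP/6-31G(d), 22.5 kcal/mol at M06-2X/6-311+G(d,p), 21.3 kcal/mol at M06-2X/6-31G(d) and 20.0 kcal/mol at PBE0-D3(BJ)/def2-TZVP. The blind forecast of 26.0 kcal/mol for the barrier in electronic energy above the separated molecules at PBE0-D3(BJ)/def2-TZVP//B3LYP-D3(BJ)/def2-SVP in the gas phase turned out 6.0 kcal/mol too high. Beyond the saddle point, on the product side, we come to a reaction energy of -24.0 kcal/mol between the separate, relaxed molecules of the two sides, in electronic energy at PBE0-D3(BJ)/def2-TZVP//B3LYP-D3(BJ)/def2-SVP in the gas phase.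

What does it cost to bring the two molecules into the geometry of the saddle point? The electronic distortion energy of partner B at B3LYP-D3(BJ)/def2-SVP in the gas phase, 13.8 kcal/mol, is smaller than that of partner A, 29.4 kcal/mol. Set against these distortions comes an electronic interaction energy of -23.8 kcal/mol between the two distorted partners at the transition state at B3LYP-D3(BJ)/def2-SVP in the gas phase. And the orbitals? The gap from the HOMO of partner A to the LUMO of partner B at B3LYP-D3(BJ)/def2-SVP, 3.8 eV, is smaller than the gap from the HOMO of partner B to the LUMO of partner A at B3LYP-D3(BJ)/def2-SVP, 6.7 eV.

Next we look at the saddle point itself, which has a single imaginary frequency of 493i cm-1. For the carbon-carbon contact, the optimised structures have C7-C6 at 1.55 Å at the product end of the path and C7-C6 at 2.13 Å at the transition state. The forecast of 2.05 Å for C7-C6 turned out 0.08 Å too short, which counts as a hit. The carbon-oxygen contact comes out with C3-O5 at 1.42 Å at the product end of the path and C3-O5 at 1.93 Å at the transition state. The forecast of 2.55 Å for C3-O5 turned out 0.62 Å too long.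

For what comes next, by bond order is meant the Wiberg bond order in the IAO basis, by charge the IAO charge, at B3LYP-D3(BJ)/def2-SVP. How much charge has moved between the partners? Partner A has given up 0.26 e of charge at the transition state. How far have the new bonds come? C7-C6 has covered 45% of the way to its product bond order at the transition state, and C3-O5 has covered 43% of the way to its product bond order. The two forming bonds have made 44% of their change in bond order on average, and the saddle point carries a synchronicity of 0.98 at the transition state. Now the look of the saddle point as a whole: the blind forecast that the transition state would be central holds: the saddle point is central.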